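`O=C(C(F)(F)F)[C@@H:7]1[CH2:8][C@@H:5]2[CH:9]=[CH:1][C@H:3]1[CH:11]=[CH:2]2>>O=C(C(F)(F)F)[CH:7]=[CH2:8].[cH:5]1[cH:9][cH:1][cH:3][cH:11][cH:2]1`

`COC(OC)[C@@H:7]1[CH2:8][C@@H:5]2[CH:9]=[CH:1][C@H:3]1[CH:11]=[CH:2]2>>COC(OC)[CH:7]=[CH2:8].[cH:5]1[cH:9][cH:1][cH:3][cH:11][cH:2]1`

Taken from left to right as drawn, each of the two reactions is a retro-Diels-Alder loss of an alkene from a bicyclooctadiene to an arene.

One group separates the two structures: on C7 the trifluoroacetyl member carries a carbonyl carbon bearing a trifluoromethyl group, and the dimethoxymethyl member a carbon bearing two methoxy groups and a hydrogen. The left-hand side of each reaction is a single bicyclooctadiene with C3 and C5 as its bridgeheads, linked by three bridges: one through C7 and C8, one through the double bond C9-C1 and one through the double bond C11-C2. The right-hand side of each consists of two molecules: benzene, whose ring is made up of C5, C9, C1, C3, C11 and C2, and an alkene made up of C7 and C8. The bonds C5-C8 and C3-C7 break. C7-C8 rises to a double bond. C5-C9, C5-C2, C1-C3 and C3-C11 gain double-bond character as bonds of the benzene ring, and C9-C1 and C11-C2 become ring bonds of it. On the left-hand side the changed group sits directly on C7, an atom whose bonds change. On the right-hand side it sits on C7 of the alkene, and the benzene ring carries no group.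

Gas phase and electronic energy are common to the four reaction energies; the structures of reactants and products were optimised once, at B3LYP-D3(BJ)/def2-SVP, and both levels use them; right-hand side less left-hand side, taken between the separate, relaxed molecules of the two sides: that is either member's reaction energy; reaction energies are ranked with their signs, the more negative being the lower, and not ranked at 1.0 kcal/mol or less apart.

At B3LYP/def2-SVP the reaction energy of the trifluoroacetyl member is -14.7 kcal/mol and that of the dimethoxymethyl member -11.4 kcal/mol: the trifluoroacetyl member is lower in reaction energy by 3.3 kcal/mol.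

At B3LYP-D3(BJ)/def2-SVP the trifluoroacetyl member shows a reaction energy of -5.1 kcal/mol, the dimethoxymethyl member one of -1.6 kcal/mol; the difference comes to 3.5 kcal/mol, and the lower value belongs to the trifluoroacetyl member.

Subtracting the trifluoroacetyl member's reaction energy from the dimethoxymethyl member's gives the energy of a formal exchange: the dimethoxymethyl member's reaction forwards, the trifluoroacetyl member's backwards.

The trifluoroacetyl member's reaction energy shifts by +9.6 kcal/mol between B3LYP/def2-SVP and B3LYP-D3(BJ)/def2-SVP; the dimethoxymethyl member's shifts by +9.8 kcal/mol; the difference reads +3.3 kcal/mol at B3LYP/def2-SVP and +3.5 kcal/mol at B3LYP-D3(BJ)/def2-SVP and so changes by 0.2 kcal/mol.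

In this class, where 130 pairs of 110 reactions are counted, the median shift of a reaction energy is 8.3 kcal/mol in size, the median change of a difference 0.2 kcal/mol; eight in ten differences change by 1.0 kcal/mol or less; 65 pairs can be ranked at B3LYP/def2-SVP, and at B3LYP-D3(BJ)/def2-SVP the ranking is unchanged in 61, reversed in none and lost, as too close, in 4; the pairs counted for the class include this pair.

For a pair of the class that was not counted, the difference at B3LYP/def2-SVP serves as the estimate at B3LYP-D3(BJ)/def2-SVP, to within 1.0 kcal/mol eight times out of ten; of the 65 ranked pairs the ranking survives in 61; one reaction energy alone shifts by 8.3 kcal/mol in the median, at least double the 0.2 kcal/mol of a difference; the 1.0 kcal/mol reflects how the differences scatter, not how accurate either level is.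

For this pair the rule is off by 0.2 kcal/mol, a miss within the 1.0 kcal/mol that covers eight pairs in ten; the ranking is the same both times: the trifluoroacetyl member lies lower at B3LYP/def2-SVP and at B3LYP-D3(BJ)/def2-SVP.

How often such an estimate holds was counted on some computed cases of the class; for further cases it may hold less often.

The reaction energies are better taken from ωB97M-V/def2-TZVP, which on the same geometries gives -0.7 kcal/mol for the trifluoroacetyl member and +2.2 kcal/mol for the dimethoxymethyl member. Whether the step for the dimethoxymethyl member is uphill or downhill therefore depends on the level.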